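`C[C:6](C)=[C:5]=O.C[C:8]#[CH:4]`

Which bonds change when a ketene with two methyl groups adds to propyne, and what barrier does the calculation give for that step? Two methyl groups sit on C6 of the ketene `C[C:6](C)=[C:5]=O`, and its neighbour C5 carries the oxygen and no other substituent. One methyl group sits on C8 of propyne `C[C:8]#[CH:4]`, and the other alkyne carbon, C4, carries a hydrogen. The product as drawn is `C[C:6]1(C)[C:5](=O)[C:8](C)=[CH:4]1`. As drawn, from left to right, this step is a [2+2] cycloaddition of a ketene with an alkyne to a cyclobutenone. The ketene has two cumulated double bonds along C6, C5 and the oxygen; the reacting one is C6-C5, and the carbon-oxygen double bond stands on both sides of the arrow. The alkyne brings the triple bond C8-C4. Neither molecule loses an atom, and no bond to hydrogen or to a methyl carbon changes. Two bonds form, and each joins a ketene carbon to an alkyne carbon. C6-C4 is a new bond between the carbon with two methyl groups and the carbon with the hydrogen. C5-C8 is a new bond between the carbon with the oxygen and the carbon with the methyl group. C6-C5 drops to a single bond. The triple bond C8-C4 becomes a double bond. The new ring in the product has four members: C6 and C8 share no bond, with C5 between them on one side and C4 on the other. C6 ends with four carbon neighbours, while C5, C8 and C4 each end with three neighbours. Gas phase, electronic energies, barriers from the separated molecules; the geometries come from B3LYP-D3(BJ)/def2-SVP. +6.4 kcal/mol: by so much this step's barrier moves from B3LYP-D3(BJ)/def2-SVP, 22.9 kcal/mol, to ωB97M-V/def2-TZVP, 29.3 kcal/mol. Eight of ten of the 51 steps of its class computed alike show a move between +5.7 kcal/mol and +7.8 kcal/mol, with a median of +6.7 kcal/mol: this step lies inside that span. Add the class's median to a barrier at B3LYP-D3(BJ)/def2-SVP: in eight of ten or more of these steps the sum lay within 1.1 kcal/mol of the barrier at ωB97M-V/def2-TZVP; on a next step of the class allow for as much. This step's own sum, 29.6 kcal/mol, misses its barrier at ωB97M-V/def2-TZVP by 0.3 kcal/mol: within the allowance; with nothing added the two barriers lie 6.4 kcal/mol apart; this step is itself among the 51 steps counted.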